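Seeing `c1c(N(CC)CC)ccc(c1)NC([C@@H]1Cc2[c:2](cccc2CC1)[O-:9])=O.c1([CH2:5][Br:4])ccc(cc1)F>>N(c1ccc(cc1)NC(=O)[C@H]1CCc2c(C1)[c:2]([O:9][CH2:5]c1ccc(cc1)F)ccc2)(CC)CC.[Br-:4]`, the forecaster pictured an attack of O9 on the back side of C5. The change drawn is a halide displacement at carbon by an aryloxide. In the drawn substrate, O9 carries the formal negative charge and is bonded to the ring carbon C2. In the other partner, C5 is the methylene carbon between the fluorinated ring and Br4. Across the step, O9-C5 forms and C5-Br4 breaks.

The forecaster reasoned that the charge on O9 would be spread into the aromatic ring, so that this oxygen should be a weaker nucleophile than an alkoxide. It also thought that the amide hydrogen might fold back toward O9, and that this should raise the barrier further. The forecaster argued that the ring at C5 would lower the barrier because it could delocalize charge at the saddle point. The forecaster judged bromide a good leaving group and expected a clearly exothermic step. The forecaster inferred a figure for the barrier from these effects. The forecaster reasoned that an exothermic step should give an early transition state. It expected C5-Br4 to be stretched there and the forming O9-C5 bond to be long.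

OrbMol v2 (a neural network potential) gave both geometries and energies. Barriers count from the two partners' complex, in gas-phase electronic energy, unless noted. The computation returns an 11.6 kcal/mol barrier; the blind guess of 10.0 kcal/mol for the barrier proved 1.6 kcal/mol too low. A single initial conformer underlies the barrier.

The geometry of the saddle point comes into view through its bonds. Bond orders (Wiberg) and charges were taken from GFN2-xTB. The two bonds at C5 show O9-C5 with a bond order of 0.28 at the transition state and C5-Br4 with a bond order of 0.47. The bond between the ring and the oxygen appears as well, with C2-O9 with a bond order of 1.30. Between the two partners, the substrate has given up charge at the transition state, and the fluorobenzyl bromide has taken up charge at the transition state.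

The lengths give the same structures in ångström. For the breaking bond, the optimised structures show C5-Br4 at 1.99 Å at the path's reactant end. Beside this the calculation sets C5-Br4 measuring 2.46 Å at the saddle point; the forecast of 2.32 Å for C5-Br4 came out 0.14 Å too short. The new ether bond has an O9-C5 length of 1.45 Å at the path's product end. Its counterpart in the saddle point is O9-C5 measuring 2.10 Å in the transition structure, and the guess of 2.08 Å for O9-C5 proved 0.02 Å too short. The potential imitates ωB97M-V with def2-TZVPD.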